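Two bonds have to be made and one broken in `C[N:8]=[C:4]=[N:10]c1cccc(F)c1.C[C:9](=[O:5])[OH:6]>>C/[N:8]=[C:4](/[NH:10]c1cccc(F)c1)[O:5][C:9](C)=[O:6]`: N10-H6 and C4-O5 are the new ones, and O6-H6 is the one lost.

What are the two molecules? The partner `C[N:8]=[C:4]=[N:10]c1cccc(F)c1` is a carbodiimide: C4 stands between two nitrogen atoms, N8 and N10, with a double bond to each. The partner `C[C:9](=[O:5])[OH:6]` is acetic acid: C9 carries a methyl group, a double bond to O5 and a single bond to O6, and O6 carries H6.

What sits on the reacting atoms? N8 bears a methyl group. N10 bears a fluorophenyl ring, with the fluorine meta to the ring carbon attached to N10. C4 bears no hydrogen and no carbon group: its neighbours are N8 and N10 alone. On the acid side, the methyl group stands on C9, next to both oxygen atoms, and H6 is the one hydrogen on an oxygen.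

The step drawn here, read from left to right, is an addition of a carboxylic acid to a carbodiimide over a ring of six, giving the O-acylisourea.

Which oxygen goes where? O5, the doubly bonded oxygen of the acid, is the atom that joins C4. O6 gives up H6, and H6 ends up on N10. The two oxygen atoms of the acid thus change roles: the one that held the hydrogen becomes the carbonyl oxygen of the product, and the carbonyl oxygen of the acid becomes the link between the two former molecules.

What happens to the bonds around them? In the drawing, O5-C9 drops to a single bond, C9-O6 rises to a double bond and N10-C4 drops to a single bond.

What does the product look like? In `C/[N:8]=[C:4](/[NH:10]c1cccc(F)c1)[O:5][C:9](C)=[O:6]`, C4 carries O5, N8 and N10. N8 still bears its methyl group and is drawn with a double bond to C4, as in the carbodiimide. N10 now holds the fluorophenyl ring and the former H6. O5 bridges C4 and C9, and C9 still bears its methyl group. None of the bonds to the two methyl groups or to the fluorophenyl ring is made or broken, and neither side of the drawing has a formal charge.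

Counted from the complex of the two partners, the energies are electronic, at B3LYP-D3(BJ)/def2-SVP in the gas phase; how far a bond has come is measured by the share made of its change in Wiberg bond order from end to end of the path. The barrier comes to 15.3 kcal/mol, the reaction energy to -5.9 kcal/mol. The saddle point has N10-H6 at 1.23 Å (bond order 0.48), C4-O5 at 2.02 Å (bond order 0.28) and O6-H6 at 1.25 Å (bond order 0.38).

There the three forming and breaking bonds have come 45% of their way on the mean; in its class, 47 steps computed alike, the median is 48% and eight of ten lie between 43% and 51%: this step lies inside that span. Cut in two at their median reaction energy, -5.9 kcal/mol, these steps part so: the more downhill half has its saddle points at a median of 47%, the other half at 50%: in this class the bonds have come less far at the saddle points of the more downhill steps; this step is of the more downhill half. Beside two other classes computed alike, from the most downhill on, each with its median reaction energy and the median of how far the bonds have come at its saddle points: an allylboration of an aldehyde, 88 steps: -35.9 kcal/mol, 38%; a ring closure of an N-acyl nitrile imine to a 1,3,4-oxadiazole, 101 steps: -31.7 kcal/mol, 16%; this step's class, 47 steps: -5.9 kcal/mol, 48%. A next step of this step's class has 5 points to allow for around the class's median: eight of ten or more of its steps keep within that; less far the more downhill that next step is. At the more reliable ωB97M-V/def2-TZVP the median reaction energy for the ring closure of an N-acyl nitrile imine to a 1,3,4-oxadiazole would be about -41 kcal/mol in place of -31.7 kcal/mol.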